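`C[Si](C)(C)[c:4]1[cH:5][cH:2]o[cH:3]1.FC[CH:6]=[O:8]`

One position varies in this series, the group on C4 of a furan ring, and four groups are tried there: trimethylsilyl in `C[Si](C)(C)c1ccoc1`, phenyl in `c1ccc(-c2ccoc2)cc1`, bromo in `Brc1ccoc1` and methoxy in `COc1ccoc1`. Each ring meets the same aldehyde, `O=CCF`. With labels on the reacting atoms, the trimethylsilyl member is drawn as `C[Si](C)(C)[c:4]1[cH:5][cH:2]o[cH:3]1.FC[CH:6]=[O:8]>>C[Si](C)(C)[C:4]1=[CH:5][C@@H:2]2O[C@H:3]1[C@H:6](CF)[O:8]2`. Two bonds form in every member, C3-C6 and C2-O8, and the reacting atoms make up a ring of six atoms at the transition state. Within the furan, C3-C4 drops to a single bond. C5-C2 drops to a single bond as well, and C4-C5 rises to a double bond. In the aldehyde, C6-O8 drops to a single bond. In the product `C[Si](C)(C)[C:4]1=[CH:5][C@H:2]2[O:8][C@@H:6](CF)[C@@H:3]1O2` the ring oxygen bridges C2 and C3, which are also linked through C4 and C5 and through C6 and O8.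

The varied group stands on neither of the atoms that take up a new bond. C4 lies one bond from C3 and two bonds from C2, and in the product the group sits on the new double bond. As drawn, the groups differ in the atom that joins them to C4: silicon in trimethylsilyl, carbon in phenyl, bromine in bromo and oxygen in methoxy. Phenyl brings a second ring, and bromo consists of a single atom. What, then, does the calculation say about the climb from the separated molecules for each group, and which other quantity changes from member to member along with it?

Energies are given in electronic energy at ωB97M-V/def2-TZVP//B3LYP-D3(BJ)/def2-SVP in the gas phase and a barrier is counted from the separated molecules, unless something else is named. The calculation places the members in rising order of the barrier in electronic energy above the separated molecules at ωB97M-V/def2-TZVP//B3LYP-D3(BJ)/def2-SVP in the gas phase: the methoxy member, 15.9 kcal/mol; the phenyl member, 18.8 kcal/mol; the trimethylsilyl member, 20.0 kcal/mol, and the bromo member, 20.3 kcal/mol, about the same. The four groups span a range of 4.4 kcal/mol between the lowest and the highest value of the barrier in electronic energy above the separated molecules at ωB97M-V/def2-TZVP//B3LYP-D3(BJ)/def2-SVP in the gas phase in the series.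

Now the energy of the whole reaction. The methoxy ring comes with a reaction energy for the methoxy member of -6.9 kcal/mol in electronic energy between the separate, relaxed molecules of the two sides at ωB97M-V/def2-TZVP//B3LYP-D3(BJ)/def2-SVP in the gas phase. The phenyl ring shows a reaction energy for the phenyl member of -3.7 kcal/mol in electronic energy between the separate, relaxed molecules of the two sides at ωB97M-V/def2-TZVP//B3LYP-D3(BJ)/def2-SVP in the gas phase. For the bromo ring the calculation has a reaction energy for the bromo member of -2.7 kcal/mol in electronic energy between the separate, relaxed molecules of the two sides at ωB97M-V/def2-TZVP//B3LYP-D3(BJ)/def2-SVP in the gas phase. The trimethylsilyl ring ends at a reaction energy for the trimethylsilyl member of -1.8 kcal/mol in electronic energy between the separate, relaxed molecules of the two sides at ωB97M-V/def2-TZVP//B3LYP-D3(BJ)/def2-SVP in the gas phase. Does the reaction energy go along with the barrier here?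

Among the four members, in every pair that differs in both, the lower barrier in electronic energy above the separated molecules at ωB97M-V/def2-TZVP//B3LYP-D3(BJ)/def2-SVP in the gas phase goes with the lower reaction energy between the separate, relaxed molecules of the two sides; in one further pair the barrier differs though the reaction energy does not.

Attention turns to the structure at the saddle point. The charges are IAO charges and the bond orders are of Wiberg's kind, in the IAO basis, at B3LYP-D3(BJ)/def2-SVP. As for its place on the path, the transition state is central in all four members. Which of the two new bonds has come further there? At the transition state of the methoxy member, C2-O8 is less advanced than C3-C6. In the methoxy member, C3-C6 stands at 67% of its change in bond order at the transition state of the methoxy member, and C2-O8 stands at 38% of its change in bond order. With phenyl on C4, C3-C6 stands at 65% of its change in bond order at the transition state of the phenyl member, and C2-O8 stands at 38% of its change in bond order. With trimethylsilyl on C4, C3-C6 stands at 64% of its change in bond order at the transition state of the trimethylsilyl member, and C2-O8 stands at 40% of its change in bond order. With bromo on C4, C3-C6 stands at 63% of its change in bond order at the transition state of the bromo member, and C2-O8 stands at 39% of its change in bond order.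

How long is the new carbon-oxygen contact at that point? The optimised structures have a C2-O8 distance of 2.05 Å at the transition state of the methoxy member and a C2-O8 distance of 2.05 Å at the transition state of the phenyl member. The two remaining members have a C2-O8 distance of 2.02 Å at the transition state of the trimethylsilyl member and a C2-O8 distance of 2.02 Å at the transition state of the bromo member.

Which charge does C3 carry, the atom bonded to the carbon that bears the group? In rising order of the charge on C3 at the transition state: the methoxy member, -0.01 e; the bromo member, 0.03 e, and the phenyl member, 0.03 e, and the trimethylsilyl member, 0.04 e, about the same. And the aldehyde oxygen, which ends up bonded to C2? Two of the structures carry O8 with a charge of -0.52 e at the transition state of the methoxy member and O8 with a charge of -0.50 e at the transition state of the phenyl member. The two remaining structures carry O8 with a charge of -0.50 e at the transition state of the trimethylsilyl member and O8 with a charge of -0.49 e at the transition state of the bromo member.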